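The groups around the reacting atoms can be read off `CC(=O)[N-:3]/[N+:6](C)=[N:1]/C.COC(=O)C[C:5]#[CH:8]>>COC(=O)C[C:5]1=[CH:8][N:1](C)[N:6](C)[N:3]1C(C)=O`. In the chain of three nitrogen atoms, the end atom N3 bears an acetyl group, whose carbonyl carbon is bonded directly to it, and a formal negative charge. The middle atom N6 bears a methyl group and a formal positive charge. The other end atom, N1, bears a methyl group of its own and is joined to N6 by a double bond. The second reactant has a carbon-carbon triple bond between C5 and C8 at the end of its chain: C8 bears a hydrogen atom, and C5 bears a methylene group that links it to the carbonyl carbon of a methyl ester. The two end nitrogens of the chain add across this triple bond. The new bond N1-C8 forms, and the new bond N3-C5 forms. In the same step, N1-N6 drops to a single bond and C8-C5 drops to a double bond; no bond breaks. The product holds a new five-membered ring of three nitrogen atoms and two carbon atoms, and it has no formal charges. Each nitrogen of that ring now has three single bonds. For this reaction's class there is a card (the numbers of one class's reactions, counted together), made from 47 reactions that we computed ourselves; as drawn, each is a 1,3-dipolar cycloaddition of an azimine to an alkyne; these reactions all pair an azimine that bears methyl groups on its middle nitrogen and one end nitrogen and a group on the other, with a terminal alkyne; the card takes, of each reaction, the path that bonds the substituted carbon of the alkyne to the end nitrogen of the dipole that bears no methyl group; each holds 15 to 19 non-hydrogen atoms in all. The level is ωB97M-V/def2-TZVP//B3LYP-D3(BJ)/def2-SVP in the gas phase, the energies are electronic, and a barrier counts from the separated molecules. With 15.1 kcal/mol as their median, eight of ten of the card's barriers fall between 11.3 kcal/mol and 17.7 kcal/mol. The card checks itself: one member is left out and estimated by the median of the rest, and so each in turn; the mean miss is 2.4 kcal/mol, and for 51% of the members the estimate comes within two kcal/mol. The card's estimate for this reaction, made without it, comes to 15.2 kcal/mol. This reaction's barrier from the calculation itself is 13.0 kcal/mol. The range of eight in ten of the card's barriers has this one inside it. The estimate came out 2.2 kcal/mol too high, a miss about as large as the card's mean error of 2.4 kcal/mol. At the saddle point, for N1-C8 eight of ten of the card's reactions have 1.96 Å to 2.06 Å, the card estimates 2.02 Å, and the calculation gives 1.99 Å; for N3-C5 eight of ten of the card's reactions have 2.24 Å to 2.46 Å, the card estimates 2.33 Å, and the calculation gives 2.27 Å. Which of the two forming bonds is the longer, the estimate has right: N3-C5.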